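`[CH:6]#[N+:5][O-:7].CCS(=O)(=O)[C:4]#[N:9]`

Start at the reacting atoms. C4 is a nitrile carbon with an ethylsulfonyl group on it, the sulfur bonded straight to C4, and N9 at the other end of that triple bond carries nothing. C6 carries one hydrogen and no other group, and beyond it lie N5 and then O7. The step as drawn is `[CH:6]#[N+:5][O-:7].CCS(=O)(=O)[C:4]#[N:9]>>CCS(=O)(=O)[c:4]1[o:7][n:5][cH:6][n:9]1`.

The step drawn here, read from left to right, is a 1,3-dipolar cycloaddition of a nitrile oxide to a nitrile.

On the left stand two molecules. `[CH:6]#[N+:5][O-:7]` is the nitrile oxide, a chain of three heavy atoms, C6, N5 and O7, with a triple bond between C6 and N5, a formal plus on N5 and a formal minus on O7. `CCS(=O)(=O)[C:4]#[N:9]` is a sulfonyl cyanide, whose sulfur also holds two oxygens and the ethyl group. On the right stands one molecule, `CCS(=O)(=O)[c:4]1[n:9][cH:6][n:5][o:7]1`, an ethylsulfonyl oxadiazole with no formal charges: a five-membered ring running O7, N5, C6, N9, C4 and back to O7. Two bonds are new: C6-N9 joins the nitrile oxide carbon to the nitrile nitrogen, and O7-C4 joins the oxide oxygen to the nitrile carbon. No bond is gone outright. C6-N5 and N9-C4, each triple on the left, drop to a double bond in the ring drawn with alternating bonds.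

Electronic energies in the gas phase are used throughout; one set of geometries, optimised at B3LYP-D3(BJ)/def2-SVP, serves both levels; a reaction energy is the difference between the separate, relaxed molecules of the two sides.

From B3LYP-D3(BJ)/def2-SVP to B3LYP-D3(BJ)/def2-TZVP this step's reaction energy goes from -58.1 kcal/mol to -52.8 kcal/mol; the shift is +5.3 kcal/mol.

Among the 66 steps counted for this class, shifts run from +4.7 kcal/mol to +6.2 kcal/mol in eight cases of ten, with a median of +5.7 kcal/mol; this step is among those counted and lies inside that span.

With a further step of this class in hand, its reaction energy at B3LYP-D3(BJ)/def2-SVP plus 5.7 kcal/mol stands for the one at B3LYP-D3(BJ)/def2-TZVP, give or take 1.0 kcal/mol (how far the span above reaches from its median); that margin is on the change of level alone.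

Worked on this step, -58.1 kcal/mol plus 5.7 kcal/mol makes -52.4 kcal/mol; the value computed at B3LYP-D3(BJ)/def2-TZVP is -52.8 kcal/mol; 0.4 kcal/mol apart, inside the margin.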